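How high is the barrier of this step, and how long are the two key bonds at its transition state?

Let us go slowly, and begin with what a forecaster could see and what it could not. It had the drawn step, `C1[C@H]([C@@H]([C:7](=[CH:4][C@]1(c1ccc(Br)cc1)O)[O:8][CH2:5][CH:9]=[CH2:1])C(=O)OCC)C=C(Cl)Cl>>Brc1ccc([C@]2(C[C@H]([C@H](C(OCC)=O)[C:7]([C@@H:4]2[CH2:1][CH:9]=[CH2:5])=[O:8])C=C(Cl)Cl)O)cc1`, and the list of bonds that change. It had no number from the calculation.

As drawn, the step is a Claisen shift of an allyl enol ether.

Read the drawing with me. C1-C4 is the new bond, and C5-O8 breaks. O8-C7 becomes a double bond, C7-C4 becomes single, C9-C5 rises to a double bond and C1-C9 falls to a single bond. The product carries a ketone at C7 and a terminal alkene made of C9 and C5.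

Now the forecaster's thinking. The forecaster reasoned from the unsubstituted parent reaction as its yardstick for the barrier. It thought that the alkyl substituent on C7 should lower the barrier slightly by favouring the developing carbonyl. The forecaster judged that the ester group on the neighbouring ring carbon would have only a modest inductive effect. The incoming allyl end would have to approach one ring face past the aryl and hydroxyl groups beside C4, and that should cost some energy. The forecaster concluded that these effects would roughly offset each other and leave the barrier slightly under that of the parent.

For the two bonds, the forecaster expected bond breaking to run ahead of bond making. The forecaster pictured C5-O8 stretched beyond a normal ether bond. It expected the groups around C4 to keep C1-C4 long.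

Now to the numbers themselves.

A neural network potential named OrbMol v2 produced both energies and geometries.

One note on the energies: barriers start from the path's first minimum, in gas-phase electronic energy.

For this step the calculation arrives at a 32.4 kcal/mol barrier. The blind guess of 28.0 kcal/mol for the barrier lies 4.4 kcal/mol under the calculated value. The step as a whole comes with a reaction energy of -12.0 kcal/mol from start to end of the path. The path was traced from one starting conformer.

The forming bond comes next. As a yardstick, the optimised structure of the product has a C1-C4 length of 1.54 Å at the product end. The saddle point shows C1-C4 of length 2.28 Å in the transition structure. The forecast of 2.28 Å for C1-C4 is exactly the calculated value.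

Lengths are one measure, and bond orders are another. The Wiberg bond orders were taken from GFN2-xTB. The saddle point carries a bond order of 0.32 for C1-C4 in the transition state, next to a bond order of 0.39 for C5-O8. In the enol ether part, the computed structure has a bond order of 1.43 for C7-C4 and a bond order of 1.42 for O8-C7. In the allyl part, it has a bond order of 1.41 for C9-C5 and a bond order of 1.53 for C1-C9.

That leaves the length of the bond that breaks. The reactant has C5-O8 of length 1.43 Å at the reactant end, and the saddle point has a C5-O8 length of 1.97 Å at the saddle point. The guess of 1.95 Å for C5-O8 is 0.02 Å shorter than the calculated value. The potential was built to copy ωB97M-V/def2-TZVPD. A correction fitted to DFT on related steps lowered the energy of the saddle point by three tenths of a kcal/mol.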